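I start with the drawings. The first reaction is `[CH2:1]=[O+:5][O-:2].Fc1cccc([CH:8]=[CH2:6])c1>>Fc1cccc([C@@H:8]2[CH2:1][O:5][O:2][CH2:6]2)c1`. The second is `[CH2:1]=[O+:5][O-:2].CC(C)(C)[CH:8]=[CH2:6]>>CC(C)(C)[C@@H:8]1[CH2:1][O:5][O:2][CH2:6]1`. The dipole is the same in both: `[CH2:1]=[O+:5][O-:2]`. C1 is its carbon end, O2 its terminal oxygen, O5 its middle atom. On the alkene side, C6 is a bare methylene end in both members. C8 carries the group that varies: a 3-fluorophenyl ring in one member, a tert-butyl group in the other. That is the one change. It sits directly on a reacting atom. I count the bonds. C1-C8 forms. O2-C6 forms. C1-O5 drops to a single bond, and C8-C6 drops to a single bond. Both products are five-membered rings with two adjacent oxygens and the varied group on a ring carbon.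

Now I turn to a forecast made from these drawings alone. The forecaster reasoned that a ring conjugated with the alkene would stabilize the developing bond at C8. The forecaster expected the tert-butyl group to offer no such delocalization and to impose a penalty at C8. The forecaster concluded that the 3-fluorophenyl member would have the lower barrier. The forecaster also guessed how wide the gap would be.

Unless something else is named, an energy here is an electronic energy at ωB97M-V/def2-TZVP on geometries from B3LYP-D3(BJ)/def2-SVP in the gas phase, and a barrier is counted from the separated molecules. The blind forecast that the 3-fluorophenyl member would have the lower barrier holds: the barrier in electronic energy above the separated molecules at ωB97M-V/def2-TZVP//B3LYP-D3(BJ)/def2-SVP in the gas phase for the tert-butyl member, -0.2 kcal/mol, is higher than that for the 3-fluorophenyl member, -3.9 kcal/mol. As for the width, the blind forecast of 3.0 kcal/mol for the gap by which the 3-fluorophenyl member would lie below the other, both barriers taken in electronic energy above the separated molecules at ωB97M-V/def2-TZVP//B3LYP-D3(BJ)/def2-SVP in the gas phase, came out 0.7 kcal/mol too small, which counts as a hit. I fix the difference between the two members before going on: the barrier in electronic energy above the separated molecules at ωB97M-V/def2-TZVP//B3LYP-D3(BJ)/def2-SVP in the gas phase of the 3-fluorophenyl member lies 3.7 kcal/mol below that of the tert-butyl member.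

Next come the transition states. I need my terms settled: by bond order is meant the Wiberg bond order in the IAO basis, by charge the IAO charge, at B3LYP-D3(BJ)/def2-SVP. The group sits on C8. The bond I ask about next is C1-C8, with O2-C6 beside it. I take the aryl member now: at the transition state of the 3-fluorophenyl member, O2-C6 and C1-C8 are about equally far along. Then the other member: C1-C8 and O2-C6 are about equally far along at the transition state of the tert-butyl member. On the position along the path, the transition state is early in both members. I compare the two structures atom by atom: the two members are about the same in the share of its change in bond order that C1-C8 has made, the share of its change in bond order that O2-C6 has made, the charge on C1, the charge on O2 and the charge on C8, all at the transition state.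

C6 still needs a look. I set down C6 with a charge of -0.20 e at the transition state of the 3-fluorophenyl member, beside C6 with a charge of -0.22 e at the transition state of the tert-butyl member.

Now I go to where the step ends. For the two products, the reaction energy in electronic energy between the separate, relaxed molecules of the two sides at ωB97M-V/def2-TZVP//B3LYP-D3(BJ)/def2-SVP in the gas phase for the tert-butyl member, -70.0 kcal/mol, is lower than that for the 3-fluorophenyl member, -68.9 kcal/mol. I finish on the barriers once more, from the geometry method itself: the barrier in electronic energy above the separated molecules at B3LYP-D3(BJ)/def2-SVP in the gas phase for the 3-fluorophenyl member, -6.8 kcal/mol, is lower than that for the tert-butyl member, -3.7 kcal/mol.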